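`COC(=O)C[C:2](C)([CH3:1])[N+:3](C)(C)[O-:7]`

Trust the drawing first, and ask of it only what it can answer: `COC(=O)[CH2:9][C:2](C)(C)[N+:3](C)(C)[O-:7]`. C2 is a quaternary carbon. It carries two methyl groups, the positively charged N3 and a methylene carbon, C9. C9 is joined to the ester group and bears H9. N3 carries two methyl groups of its own and the negatively charged O7. Which hydrogen goes to O7? Two kinds sit on the neighbours of C2: those on C9, and those on its methyl groups, of which C1 is the one labelled on the second path.

That is the fork. The methylene hydrogen path is drawn as `COC(=O)[CH2:9][C:2](C)(C)[N+:3](C)(C)[O-:7]>>COC(=O)[CH:9]=[C:2](C)C.C[N:3](C)[OH:7]`. H9-O7 forms, H9-C9 breaks, C2-N3 breaks, and C9-C2 rises to a double bond. It leaves `COC(=O)C=C(C)C` and `CN(C)O`. The methyl hydrogen path is drawn as `COC(=O)C[C:2](C)([CH3:1])[N+:3](C)(C)[O-:7]>>COC(=O)C[C:2](C)=[CH2:1].C[N:3](C)[OH:7]`. Here H1-O7 forms, H1-C1 breaks, C2-N3 breaks, and C1-C2 rises to a double bond. It leaves `C=C(C)CC(=O)OC` with the same second product. In the first alkene the ester group sits directly on the new double bond; in the second, C9 stands between them.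

What would one expect from these structures alone? The forecaster reasoned that the ester group would make the carbon-hydrogen bond on C9 weaker and more polarised. It reasoned that the negative charge appearing on C9 would spread onto the carbonyl oxygen. The forecaster thought that the methyl hydrogen would get none of this help. The forecaster judged that the ester would bring a cost from its neighbouring methyl groups. It judged that the electronic help should outweigh that cost. The forecaster expected that the methylene hydrogen path would have the lower barrier, and it expected a moderate margin.

A number needs a convention: unless something else is named, an energy here is an electronic energy at ωB97M-V/def2-TZVP on geometries from B3LYP-D3(BJ)/def2-SVP in the gas phase and a barrier is counted from the reactant at its lowest located minimum. The blind forecast that the methylene hydrogen path would have the lower barrier holds: the barrier in electronic energy above the reactant at its lowest located minimum at ωB97M-V/def2-TZVP//B3LYP-D3(BJ)/def2-SVP in the gas phase on the methyl hydrogen path, 28.2 kcal/mol, is higher than that on the methylene hydrogen path, 14.8 kcal/mol. On the size of the margin, the blind forecast of 2.5 kcal/mol for the gap by which the methylene hydrogen path would lie below the other, both barriers taken in electronic energy above the reactant at its lowest located minimum at ωB97M-V/def2-TZVP//B3LYP-D3(BJ)/def2-SVP in the gas phase, came out 10.9 kcal/mol too small. Stated as a plain difference, the barrier in electronic energy above the reactant at its lowest located minimum at ωB97M-V/def2-TZVP//B3LYP-D3(BJ)/def2-SVP in the gas phase of the methyl hydrogen path lies 13.4 kcal/mol above that of the methylene hydrogen path. The methylene hydrogen path is favoured over the methyl hydrogen path, of the paths computed.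

What do the two barriers look like with the method that supplied the geometries? The barrier in electronic energy above the reactant at its lowest located minimum at B3LYP-D3(BJ)/def2-SVP in the gas phase on the methyl hydrogen path, 18.7 kcal/mol, is higher than that on the methylene hydrogen path, 10.1 kcal/mol. And the two sides of each reaction, taken as separate molecules? The reaction energy in electronic energy between the separate, relaxed molecules of the two sides at ωB97M-V/def2-TZVP//B3LYP-D3(BJ)/def2-SVP in the gas phase on the methyl hydrogen path, 6.3 kcal/mol, is higher than that on the methylene hydrogen path, 2.5 kcal/mol.

Next question: what happens at the two transition states? Answering it takes bond orders and charges, and the bond orders are of Wiberg's kind, in the IAO basis and the charges are IAO charges, at B3LYP-D3(BJ)/def2-SVP. Where do the saddle points lie along their paths? The transition state is central in both paths.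

How far has each bond come on the methylene hydrogen path? There, H9-O7 has made 50% of its change in bond order at the transition state of the methylene hydrogen path, and H9-C9 has made 52% of its change in bond order. At the transition state of the methylene hydrogen path, H9-C9 and H9-O7 are about equally far along. The carbon-nitrogen bond still has to be checked: C2-N3 has made 25% of its change in bond order at the transition state of the methylene hydrogen path. At the transition state of the methylene hydrogen path, C2-N3 is less advanced than H9-O7, and at the transition state of the methylene hydrogen path, C2-N3 is less advanced than H9-C9.

The same three bonds can be questioned on the methyl hydrogen path. Here H1-O7 has made 43% of its change in bond order at the transition state of the methyl hydrogen path, and H1-C1 has made 44% of its change in bond order. At the transition state of the methyl hydrogen path, H1-C1 and H1-O7 are about equally far along. For the carbon-nitrogen bond, C2-N3 has made 60% of its change in bond order at the transition state of the methyl hydrogen path. Set side by side, the share of its change in bond order that C2-N3 has made at the transition state of the methylene hydrogen path, 25%, is smaller than that at the transition state of the methyl hydrogen path, 60%.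

What do the two atoms of that bond carry at the two transition states? For C2, the charge on C2 at the transition state of the methylene hydrogen path, 0.14 e, is more positive than that at the transition state of the methyl hydrogen path, 0.10 e. For N3, the charge on N3 at the transition state of the methyl hydrogen path, 0.09 e, is more negative than that at the transition state of the methylene hydrogen path, 0.18 e. Does the charge on N3 at the transition state go along with the barrier in this pair? In this pair the lower barrier in electronic energy above the reactant at its lowest located minimum at ωB97M-V/def2-TZVP//B3LYP-D3(BJ)/def2-SVP in the gas phase goes with the more positive charge on N3 at the transition state.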